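What has to be made and what has to be broken in `CC(C)[C:8](/[CH:4]=[N:1]/C)=[N+:5]=[N-:3]>>CC(C)[c:8]1[cH:4][n:1](C)[n:3][n:5]1`? One bond forms, N1-N3, and it joins the imine nitrogen to the terminal nitrogen of the diazo group. No bond breaks outright. C4-C8 gains double-bond character, and N1-C4 and N5-C8 each drop to a single bond. The drawn product holds a five-membered ring with three adjacent nitrogen atoms. The methyl group stays on N1 and the isopropyl group on C8. As drawn, from left to right, this step is a ring closure of an alpha-diazoimine to a 1,2,3-triazole.

Before any height can be quoted, what has to be known? Which energy, counted from where, by which method, and in which medium? And if one of these choices changes, how far does the figure for this saddle point move? One convention comes first: what follows is electronic energy at ωB97M-V/def2-TZVP on geometries from B3LYP-D3(BJ)/def2-SVP in the gas phase wherever nothing else is named, with each barrier counted from the reactant at its lowest located minimum. The climb from the open-chain diazoimine to the saddle point then stands as a 10.9 kcal/mol barrier in electronic energy above the reactant at its lowest located minimum at ωB97M-V/def2-TZVP//B3LYP-D3(BJ)/def2-SVP in the gas phase.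

That figure treats the nuclei as standing still. What happens once vibrations enter? At the zero point, the calculation has a 10.5 kcal/mol barrier in electronic energy with zero-point energy above the reactant at its lowest located minimum at ωB97M-V/def2-TZVP//B3LYP-D3(BJ)/def2-SVP in the gas phase. The enthalpy of activation is the difference in enthalpy between the saddle point and the reactant, with vibrational and thermal energy counted in. For this ring closure, the enthalpy figure is a 10.1 kcal/mol barrier in enthalpy above the reactant at its lowest located minimum at ωB97M-V/def2-TZVP//B3LYP-D3(BJ)/def2-SVP in the gas phase. A sceptic still wants the free energy. The harmonic treatment brings a 10.0 kcal/mol barrier in free energy (harmonic, 1 atm) above the reactant at its lowest located minimum at ωB97M-V/def2-TZVP//B3LYP-D3(BJ)/def2-SVP in the gas phase. Does that figure depend on how the low modes are handled? Treated after Grimme, those modes give a 10.5 kcal/mol barrier in free energy (low modes after Grimme, 1 atm) above the reactant at its lowest located minimum at ωB97M-V/def2-TZVP//B3LYP-D3(BJ)/def2-SVP in the gas phase. And the standard state? In the other standard state, the two treatments give a 10.0 kcal/mol barrier in free energy (harmonic, 1 M) above the reactant at its lowest located minimum at ωB97M-V/def2-TZVP//B3LYP-D3(BJ)/def2-SVP in the gas phase and a 10.5 kcal/mol barrier in free energy (low modes after Grimme, 1 M) above the reactant at its lowest located minimum at ωB97M-V/def2-TZVP//B3LYP-D3(BJ)/def2-SVP in the gas phase. What does the same step in energy kind do on the method that made the geometries? Going from electronic energy to free energy (harmonic, 1 atm) at B3LYP-D3(BJ)/def2-SVP in the gas phase moves the barrier, counted from the reactant at its lowest located minimum, by 1.0 kcal/mol, which counts as about the same.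

Now the method itself, with the structures left as they are. The barrier in electronic energy above the reactant at its lowest located minimum in the gas phase, always with the saddle point and the minima on both sides as optimised at B3LYP-D3(BJ)/def2-SVP, comes to 10.3 kcal/mol at B3LYP-D3(BJ)/def2-SVP, 12.7 kcal/mol at M06-2X/6-31G(d), 10.2 kcal/mol at PBE0-D3(BJ)/def2-SVP, 11.7 kcal/mol at ωB97X-D/def2-TZVP and 10.9 kcal/mol at ωB97M-V/def2-TZVP. How far does each one stand from the method that made the geometries? Taken one at a time, set against B3LYP-D3(BJ)/def2-SVP, M06-2X/6-31G(d)//B3LYP-D3(BJ)/def2-SVP raises the barrier, counted from the reactant at its lowest located minimum, by 2.5 kcal/mol, both in electronic energy in the gas phase. Next, set against B3LYP-D3(BJ)/def2-SVP, ωB97X-D/def2-TZVP//B3LYP-D3(BJ)/def2-SVP raises the barrier, counted from the reactant at its lowest located minimum, by 1.4 kcal/mol, both in electronic energy in the gas phase. The remaining comparison is this: set against B3LYP-D3(BJ)/def2-SVP, PBE0-D3(BJ)/def2-SVP//B3LYP-D3(BJ)/def2-SVP moves the barrier, counted from the reactant at its lowest located minimum, by 0.0 kcal/mol, which counts as about the same, both in electronic energy in the gas phase.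

What of a surrounding medium? For acetonitrile, going from the gas phase to a conductor-like polarizable continuum model of acetonitrile at B3LYP-D3(BJ)/def2-SVP, in electronic energy, moves the barrier, counted from the reactant at its lowest located minimum, by 0.2 kcal/mol, which counts as about the same, and going from the gas phase to the SMD (solvation model based on density) continuum model of acetonitrile at B3LYP-D3(BJ)/def2-SVP, in electronic energy, moves the barrier, counted from the reactant at its lowest located minimum, by 0.6 kcal/mol, which counts as about the same. For toluene, going from the gas phase to a conductor-like polarizable continuum model of toluene at B3LYP-D3(BJ)/def2-SVP, in electronic energy, moves the barrier, counted from the reactant at its lowest located minimum, by 0.0 kcal/mol, which counts as about the same, and going from the gas phase to the SMD (solvation model based on density) continuum model of toluene at B3LYP-D3(BJ)/def2-SVP, in electronic energy, moves the barrier, counted from the reactant at its lowest located minimum, by 0.5 kcal/mol, which counts as about the same.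

Where does the step lead? The step ends on a -29.4 kcal/mol reaction energy in electronic energy between the minima at the two ends of the path at ωB97M-V/def2-TZVP//B3LYP-D3(BJ)/def2-SVP in the gas phase. It also shows a -24.6 kcal/mol reaction energy in electronic energy between the minima at the two ends of the path at B3LYP-D3(BJ)/def2-SVP in the gas phase.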